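`C/[CH:7]=[N+:2]1\CCC(=O)[N-:8]1.C/[CH:6]=[N:1]/C`

Two bonds have to be made here, C7-C6 and N8-N1, and you can read them straight off the drawing: `C/[CH:7]=[N+:2]1\CCC(=O)[N-:8]1.C/[CH:6]=[N:1]/C>>C[C@@H:7]1[N:2]2CCC(=O)[N:8]2[N:1](C)[C@@H:6]1C`. Nothing breaks outright, but look at the two double bonds: C7-N2 drops to a single bond, and so does C6-N1. As drawn, from left to right, this step is a 1,3-dipolar cycloaddition of an azomethine imine to an imine. This way round is one of two ways in which these two partners could add; calculation alone does not settle which way such partners take in an experiment.

Now, who brings what? Partner A is `C/[CH:7]=[N+:2]1\CCC(=O)[N-:8]1`, which bears N2, C7 and N8, and partner B is `C/[CH:6]=[N:1]/C`, which bears N1 and C6. The ring of partner A has five members and holds a carbonyl group. N2 bears the positive formal charge and N8 the negative one, and you will see that the carbonyl carbon is bonded to N8. C7 carries a methyl group. In partner B, C6 carries a methyl group and N1 carries another. Follow the new connections around and you get one new ring through C7, N2, N8, N1 and C6, so the two open ends of partner A both have to find partner B.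

That leaves you with some questions. Do the two new bonds grow in step, or does one run ahead? Does charge pass between the partners, and in which direction? What does it cost to bend each partner into shape? And how high is the barrier?

Go to the transition state, which has the endo shape. The optimised structure has C7-C6 at 1.96 Å and N8-N1 at 2.18 Å at the transition state. Hold those distances against the finished ring, with C7-C6 measuring 1.56 Å at the product end of the path and N8-N1 measuring 1.39 Å.

Which bond has come further? The charges are IAO charges and the bond orders are of Wiberg's kind, in the IAO basis, at B3LYP-D3(BJ)/def2-SVP. In the saddle point you find a C7-C6 bond order of 0.53 at the transition state and an N8-N1 bond order of 0.32, while the two drawn double bonds stand at a C7-N2 bond order of 1.22 and a C6-N1 bond order of 1.41. C7-C6 has made 56% of its change in bond order, and N8-N1 has made 31% of its change in bond order. At the transition state, C7-C6 is further along than N8-N1. And where on the path are we? The transition state is central, with a synchronicity of 0.72 at the transition state.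

What about the charge? Partner A has given up 0.10 e of charge at the transition state, and partner B has taken up 0.10 e of charge at the transition state.

So how high is the climb? What follows is electronic energy at ωB97M-V/def2-TZVP on geometries from B3LYP-D3(BJ)/def2-SVP in the gas phase, with each barrier counted from the complex of the two partners, wherever nothing else is named. The calculation gives a barrier of 28.5 kcal/mol at ωB97M-V/def2-TZVP//B3LYP-D3(BJ)/def2-SVP in the gas phase, in electronic energy, above the complex of the two partners.

And the price of bending the two partners? The 20.3 kcal/mol of electronic energy to distort partner A, the 18.4 kcal/mol of electronic energy to distort partner B and the electronic interaction energy of -24.3 kcal/mol between them add up to the barrier of 14.4 kcal/mol in electronic energy above the separated molecules at B3LYP-D3(BJ)/def2-SVP in the gas phase.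

Where does the step end, once the ring is closed? You arrive at a reaction energy of -4.8 kcal/mol at ωB97M-V/def2-TZVP//B3LYP-D3(BJ)/def2-SVP in the gas phase, in electronic energy, between the minima at the two ends of the path.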